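How high is the barrier of this step, and what does its transition state look like?

Let us take it slowly, and begin with what the forecaster could see. It had the structures, the bonds that change, the level and the medium. It had no number of the calculation in front of it, so every length and every energy had to be estimated from the drawing alone. You can stand in the same place, because the step as drawn is this: `O=C(C(F)(F)F)[C@@H:9]1[CH:7]=[CH:8][CH2:1][O:6][S@:4]1=O>>O=C(C(F)(F)F)/[CH:9]=[CH:7]/[CH:8]=[CH2:1].O=[S:4]=[O:6]`.

The step drawn here, read from left to right, is a retro-hetero-Diels-Alder loss of sulfur dioxide from a sultine to a diene.

Now read the labels round the ring of the reactant: C9, C7, C8, C1, O6 and S4, six atoms in all. C9 carries the trifluoroacetyl group, and S4 carries one further oxygen, doubly bonded to it. C7 and C8 are joined by a double bond, and C1 is a methylene carbon between C8 and O6. Compare the two sides of the arrow and you will see that C9-S4 and C1-O6 break. In the drawing, C7-C8 drops to a single bond, C9-C7 rises to a double bond and C8-C1 rises to a double bond. O6-S4 rises to a double bond in the small product.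

Here is how the forecaster went on from there. It judged a ring of this sort to be fragile. It thought that entropy would strongly favour the two products, and it guessed a free-energy barrier on those grounds. The forecaster reasoned that C1-O6 would be stretched from its normal length at the transition state. It expected a greater distance for C9-S4 on account of a longer starting value. The forecaster pictured both breaking bonds as part-broken at that point. It expected a diene that was not yet planar and a sulfur dioxide that was not yet linear (a mistaken premise, since free sulfur dioxide is itself bent), and it concluded that the transition state would be central.

Now let us turn to the calculation, and take the geometry to begin with. The carbon-sulfur bond goes from C9-S4 measuring 2.01 Å at the reactant end of the path to C9-S4 measuring 2.50 Å at the transition state. The forecast of 2.45 Å for C9-S4 came out 0.05 Å too short, which counts as a hit.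

The carbon-oxygen bond is next, with C1-O6 measuring 1.45 Å at the reactant end of the path and then C1-O6 measuring 1.88 Å at the transition state. The forecast of 2.05 Å for C1-O6 came out 0.17 Å too long.

Distances alone leave open how far each bond has changed, so we need a second measure. Bond orders are Wiberg bond orders in the IAO basis and charges are IAO charges, at B3LYP-D3(BJ)/def2-SVP. Along the breaking pair, the computed structure has a C9-S4 bond order of 0.29 at the transition state and a C1-O6 bond order of 0.46. C9-S4 has covered 60% of the way to its product bond order, and C1-O6 has covered 50% of the way to its product bond order. The two breaking bonds have made 55% of their change in bond order on average. The blind forecast that the transition state would be central holds: this is a central transition state.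

Look next along the carbon chain, where the saddle point carries a C9-C7 bond order of 1.37 at the transition state, a C8-C1 bond order of 1.34 and a C7-C8 bond order of 1.48. On the sulfur side, the optimised structure has an O6-S4 bond order of 1.12. Along the path the bonds change in one stage.

The charges on that sulfur-oxygen pair are worth a glance as well. The ring oxygen appears as O6 with a charge of -0.54 e at the reactant end of the path and as O6 with a charge of -0.63 e at the transition state. The sulfur appears as S4 with a charge of 1.25 e at the reactant end of the path and as S4 with a charge of 1.25 e at the transition state.

That leaves the energy, which was your opening question. What follows is free energy (low modes after Grimme, 1 M) at ωB97M-V/def2-TZVP on geometries from B3LYP-D3(BJ)/def2-SVP in the gas phase wherever nothing else is named, with each barrier counted from the reactant at its lowest located minimum. For the step as a whole, the calculation has a reaction energy in free energy (low modes after Grimme, 1 M) between the separate, relaxed molecules of the two sides at ωB97M-V/def2-TZVP//B3LYP-D3(BJ)/def2-SVP in the gas phase that comes to -13.8 kcal/mol. The climb to the transition state is a barrier in free energy (low modes after Grimme, 1 M) above the reactant at its lowest located minimum at ωB97M-V/def2-TZVP//B3LYP-D3(BJ)/def2-SVP in the gas phase that comes to 19.5 kcal/mol. The blind forecast of 19.0 kcal/mol for the barrier in free energy (low modes after Grimme, 1 M) above the reactant at its lowest located minimum at ωB97M-V/def2-TZVP//B3LYP-D3(BJ)/def2-SVP in the gas phase came out 0.5 kcal/mol too low, which counts as a hit.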